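Groups at the reacting atoms, straight off the drawing: `C=C/[CH:5]=[N+:1](/C)[O-:3].FC(F)(F)[C:2]#[N:4]>>C=C[C@@H:5]1[N:1](C)[O:3][C:2](C(F)(F)F)=[N:4]1`. As drawn, from left to right, this step is a 1,3-dipolar cycloaddition of a nitrone to a nitrile.

The nitrone is the molecule on the left. C5 is its carbon end: it bears one hydrogen and a vinyl group, and it is double-bonded to N1. N1 carries a methyl group and the formal positive charge. It is also bonded to O3, which carries the formal negative charge. The reacting stretch of this molecule is therefore C5, N1 and O3 in a row, with the vinyl group on the carbon end. That group's carbon-carbon double bond is drawn unchanged on both sides of the arrow. In the nitrile, C2 bears a trifluoromethyl group and is triple-bonded to N4, and N4 bears nothing else.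

Two bonds form in this step. C5-N4 is a new bond, joining the carbon end of the nitrone to the nitrogen of the nitrile. O3-C2 is the other new bond, joining the oxygen end of the nitrone to the nitrile carbon. At the saddle point the reacting atoms C5, N1, O3, C2 and N4 form a ring of five atoms. C5-N1 drops to a single bond. N4-C2, triple in the nitrile, is drawn as a double bond in the product.

The product is a neutral five-membered ring with no formal charges left on N1 and O3. C5 is now a stereocentre bearing hydrogen, the vinyl group, N1 and N4, and C2 bears the trifluoromethyl group, O3 and its double bond to N4.

Counted from the separated molecules: electronic energies, gas phase, geometries from B3LYP-D3(BJ)/def2-SVP throughout. The barrier of this step: 8.0 kcal/mol at M06-2X/def2-TZVP; 6.7 kcal/mol at ωB97M-V/def2-TZVP; the move, -1.3 kcal/mol. Over 36 steps of the class, computed alike, that change has a median of -1.3 kcal/mol; its middle eight tenths run from -1.6 kcal/mol to -0.9 kcal/mol: this step lies inside that span. In eight of ten or more of these steps the class's median, added to the barrier at M06-2X/def2-TZVP, gave the barrier at ωB97M-V/def2-TZVP to within 0.4 kcal/mol: on a next step of the class computed alike allow for that much. For this step too the sum came within the allowance: 6.7 kcal/mol, 0.0 kcal/mol from its barrier at ωB97M-V/def2-TZVP; with nothing added the two barriers lie 1.3 kcal/mol apart; this step is one of the 36 steps counted.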